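`N/[C:6](O)=[CH:7]/[C:1]([CH:8]=O)=[CH2:3]`

Student: How does the formyl group get from C1 to C6 in this molecule, and how high is the hill it has to cross?

Tutor: Begin with what the drawing tells you. The reactant is `N/[C:6](O)=[CH:7]/[C:1]([CH:8]=O)=[CH2:3]`. C6 carries an amino group and a hydroxy group and is double-bonded to C7. C7 is single-bonded to C1. C1 bears the formyl group, whose carbon is C8, and a terminal methylene, C3. The product is `N[C:6](O)([CH:8]=O)[CH:7]=[C:1]=[CH2:3]`. There C6 has four single bonds: to the amino group, to the hydroxy group, to C8 and to C7. C7, C1 and C3 now stand in a row joined by two double bonds. Read bond by bond, C6-C8 forms and C1-C8 breaks. C6-C7 drops to a single bond, and C1-C7 rises to a double bond. At the transition state C1, C7, C6 and C8 make up a ring of four atoms, while C3 stands outside it.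

A forecaster who saw only these structures worked out what one would expect. The forecaster reasoned that the migrating carbon would have to bridge the three-carbon chain while bonded weakly to both ends. It reasoned that this bridged arrangement and an unfavourable orbital topology should make the shift costly. The forecaster judged that giving up the conjugated chain for cumulated double bonds would make the step cost energy, so the transition state should come late. The forecaster thought the formyl group would have to lift off C1 in order to reach C6, so the old bond should lengthen before the new one sets in. It expected all the same a single continuous motion over one saddle, with no hidden intermediate. From these considerations the forecaster guessed a height for the barrier.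

Now walk along the computed path. Two conventions are needed beforehand: unless something else is named, an energy here is an electronic energy at B3LYP-D3(BJ)/def2-SVP in the gas phase, and a barrier is counted from the minimum at the reactant end of the path, and bond orders are Wiberg bond orders in the IAO basis.

Look at the four-membered arrangement and ask how long the two bonds to C8 are. 25% into the stretch of the path in which the bonds change, the electronic energy at B3LYP-D3(BJ)/def2-SVP in the gas phase stands at 47.0 kcal/mol above the minimum at the reactant end of the path; C6-C8 is 2.57 Å long (bond order 0.04), C1-C8 is 1.51 Å long (0.96).

The top of the path is the next thing to ask about. The climb comes out as a barrier in electronic energy above the minimum at the reactant end of the path at B3LYP-D3(BJ)/def2-SVP in the gas phase that comes to 92.1 kcal/mol. Single-point energies on the same geometries give a barrier in electronic energy above the minimum at the reactant end of the path at ωB97M-V/def2-TZVP//B3LYP-D3(BJ)/def2-SVP in the gas phase that comes to 86.5 kcal/mol. On the height, the blind forecast of 42.0 kcal/mol for the barrier in electronic energy above the minimum at the reactant end of the path at B3LYP-D3(BJ)/def2-SVP in the gas phase lies 50.1 kcal/mol under the calculated value.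

Where does that summit lie along the bond changes? The transition state comes at 73% of the stretch of the path in which the bonds change. As for its character, the blind forecast that the transition state would be late does not hold: judged by how far the bond changes have come, the transition state is central.

Which of the two bonds to C8 moves when? C1-C8 is half changed at 70% of the stretch of the path in which the bonds change, and C6-C8 is half changed at 72% of that stretch. The sequence: the blind forecast that C1-C8 would change before C6-C8 along the path does not hold: along the path C1-C8 and C6-C8 change together.

Does the path pause anywhere between the ends? The forecast that the path would run in one stage holds: along the path the bonds change in one stage.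

Finally, go to the product end of the stretch and look at C8 once more, now beside the amino and hydroxy groups on C6. 99% into the stretch of the path in which the bonds change, the electronic energy at B3LYP-D3(BJ)/def2-SVP in the gas phase stands at 62.4 kcal/mol above the minimum at the reactant end of the path; C6-C8 is 1.58 Å long (bond order 0.86), C1-C8 is 2.35 Å long (0.09).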